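`C[C:4](=[O:9])[N:3](c1cccnc1)[Si:8](C)(C)C`

The bonds to be made and broken, Si8-O9 and Si8-N3, are read from the reaction `C[C:4](=[O:9])[N:3](c1cccnc1)[Si:8](C)(C)C>>C/[C:4]([O:9][Si:8](C)(C)C)=[N:3]\c1cccnc1`. The step drawn here, read from left to right, is a 1,3-shift of a silyl group from nitrogen to oxygen. The reactant is an amide of acetic acid: C4 bears a methyl group, a double bond to O9 and a single bond to N3. O9 is terminal here, bonded to C4 alone. N3 has three partners: C4, a carbon of a pyridine ring and Si8, the silicon of a trimethylsilyl group. The ring is attached through the carbon next but one to the ring nitrogen. The product is a silyl imidate, in which O9 links C4 to Si8 and N3 is bonded to C4 and the ring carbon. On the product side Si8-O9 is the new bond, and Si8-N3 is lost. C4-O9 drops to a single bond. N3-C4 rises to a double bond, drawn with the methyl group on C4 and the pyridine ring cis across it. Both molecules are neutral isomers, with no formal charge drawn on any atom. The comparison is of electronic energies in the gas phase; each reaction energy is taken between the reactant and the product, each at its lowest located minimum; the geometries come from B3LYP-D3(BJ)/def2-SVP and stay the same at both levels. From M06-2X/def2-TZVP to ωB97M-V/def2-TZVP this step's reaction energy goes from -1.0 kcal/mol to 0.4 kcal/mol: the reaction energy shifts by +1.4 kcal/mol; the two levels give the reaction energy opposite signs. Among the 198 steps counted for this class, the same change of level shifts the reaction energy by +0.9 kcal/mol in the median, by +0.5 kcal/mol to +1.4 kcal/mol in eight of ten; this step is among those counted and lies at the upper end of that span. With a further step of this class in hand, add 0.9 kcal/mol to the value at M06-2X/def2-TZVP, and the result estimates that step's reaction energy at ωB97M-V/def2-TZVP, allowing 0.5 kcal/mol (how far that span reaches from its median); that margin is on the change of level alone. Applied to this step, the rule turns -1.0 kcal/mol into -0.1 kcal/mol (plus 0.9 kcal/mol); at ωB97M-V/def2-TZVP the calculation gives 0.4 kcal/mol, a gap of 0.5 kcal/mol, inside the margin.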